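In `c1cc([C@@H:2]([CH2:8][CH:6]=[CH2:1])[CH:7]=[CH2:5])co1>>c1cc(/[CH:2]=[CH:7]/[CH2:5][CH2:1][CH:6]=[CH2:8])co1`, C1-C5 has to be made and C8-C2 has to be broken. The step drawn here, read from left to right, is a Cope rearrangement. The reactant is a furan with one substituent, on a ring carbon that is not bonded to the oxygen. That ring carbon carries C2, a stereocentre, which bears one hydrogen, the methylene carbon C8 and the vinyl carbon C7. C8 is bonded to C6, and C6 is doubly bonded to the terminal methylene carbon C1. C7 is doubly bonded to the terminal methylene carbon C5. The atoms C1, C6, C8, C2, C7 and C5 make an open chain with a double bond at each end. At the saddle point these six atoms form a ring, boat in shape. In the product, C1 and C5 are methylene carbons bonded to each other. C2-C7 rises to a double bond, drawn trans, and C2 now bears the furan ring and one hydrogen. C6-C8 rises to a double bond, with C8 as its terminal methylene carbon. C1-C6 drops to a single bond, and C7-C5 drops to a single bond.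

Both barriers count from the reactant at its lowest located minimum, at B3LYP-D3(BJ)/def2-SVP in the gas phase, with geometries and harmonic frequencies of that level; in this class one molecule passes through the saddle point. A barrier with zero-point energy is the electronic barrier plus the change in the energy that vibrations retain at absolute zero. This step's barrier: 34.6 kcal/mol in electronic energy, 33.3 kcal/mol with zero-point energy; the correction is -1.3 kcal/mol. 506 of this class's steps give a median correction of -1.1 kcal/mol; their middle four fifths span -1.5 kcal/mol to -0.5 kcal/mol; the step told here lies inside that range. An estimate for a further step of the class: its electronic barrier with 1.1 kcal/mol taken off, give or take 0.6 kcal/mol; at least four counted steps in five bear that out. Checked on this step itself: 33.5 kcal/mol from the rule, 33.3 kcal/mol from the calculation, a distance of 0.2 kcal/mol, inside the margin. For steps of this kind the more reliable ωB97M-V/def2-TZVP puts the electronic barrier about 7 kcal/mol higher than B3LYP-D3(BJ)/def2-SVP does, which would make it about 42 kcal/mol for this step.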